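Both paths start from the same two molecules, `[O:5]=[C:7]=[CH:10][C:3](=[O:4])Cl` and `[CH:8]#[C:6][Si](C)(C)C`, and both end in a six-membered ring carrying one ring oxygen, a chlorine, a trimethylsilyl group and a ketone oxygen. On the first molecule the same two atoms do the work each time: the acyl oxygen O4 and the ketene carbon C7. On the alkyne the same two atoms take them up: C6, which carries the silyl group, and C8, which carries the hydrogen. In both paths O4-C3 and C7-C10 drop to single bonds, the C6-C8 triple bond drops to a double bond and C3-C10 gains double-bond character, with the chlorine staying on C3. Everything that differs comes down to which way round the alkyne adds.

On the substituted carbon at ketene carbon path the new bonds are C7-C6 and O4-C8, which puts the silyl group next to the ring ketone: `Cl[C:3]([CH:10]=[C:7]=[O:5])=[O:4].C[Si](C)(C)[C:6]#[CH:8]>>C[Si](C)(C)[c:6]1[c:7](=[O:5])[cH:10][c:3](Cl)[o:4][cH:8]1`, with product `C[Si](C)(C)[c:6]1[cH:8][o:4][c:3](Cl)[cH:10][c:7]1=[O:5]`. On the substituted carbon at acyl oxygen path the new bonds are O4-C6 and C7-C8, which puts the silyl group on a ring carbon bonded to the ring oxygen: `Cl[C:3]([CH:10]=[C:7]=[O:5])=[O:4].C[Si](C)(C)[C:6]#[CH:8]>>C[Si](C)(C)[c:6]1[o:4][c:3](Cl)[cH:10][c:7](=[O:5])[cH:8]1`, with product `C[Si](C)(C)c1cc(=O)cc(Cl)o1`.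

That leaves plain questions for anyone planning to make one of these rings. How far along are the new bonds at each transition state? How high is each barrier? Is there a gap between the two paths large enough to tell them apart?

Start with the bonds. By bond order is meant the Wiberg bond order in the IAO basis, at B3LYP-D3(BJ)/def2-SVP. Take the path that joins C6 to C7: C7-C6 stands at 39% of its change in bond order at the transition state of the substituted carbon at ketene carbon path, and O4-C8 stands at 11% of its change in bond order. Now the path that joins C8 to C7: C7-C8 stands at 45% of its change in bond order at the transition state of the substituted carbon at acyl oxygen path, and O4-C6 stands at 9% of its change in bond order.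

Both transition states now need a height. What follows is electronic energy at ωB97M-V/def2-TZVP on geometries from B3LYP-D3(BJ)/def2-SVP in the gas phase wherever nothing else is named, with each barrier counted from the separated molecules. Next come the two barriers: the barrier in electronic energy above the separated molecules at ωB97M-V/def2-TZVP//B3LYP-D3(BJ)/def2-SVP in the gas phase on the substituted carbon at ketene carbon path, 20.0 kcal/mol, and that on the substituted carbon at acyl oxygen path, 20.4 kcal/mol, are about the same. Put as a gap, the barrier in electronic energy above the separated molecules at ωB97M-V/def2-TZVP//B3LYP-D3(BJ)/def2-SVP in the gas phase of the substituted carbon at acyl oxygen path and that of the substituted carbon at ketene carbon path lie 0.4 kcal/mol apart, which counts as about the same. The substituted carbon at ketene carbon path and the substituted carbon at acyl oxygen path lie too close to name a winner.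

With the heights in hand, the two transition states deserve a second look. How much of the bond making has been done overall on each path? The mean share of their change in bond order that the two forming bonds have made at the transition state of the substituted carbon at ketene carbon path, 25%, and that at the transition state of the substituted carbon at acyl oxygen path, 27%, are about the same. How evenly do the two new bonds move? The synchronicity at the transition state of the substituted carbon at ketene carbon path, 0.45, is larger than that at the transition state of the substituted carbon at acyl oxygen path, 0.33. Which of the pair has got moving on each path? At the transition state of the substituted carbon at ketene carbon path, O4-C8 is less advanced than C7-C6, and at the transition state of the substituted carbon at acyl oxygen path, C7-C8 is further along than O4-C6. Where do the transition states stand on the way from the starting molecules to the ring? The transition state is early in both paths.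

What about the two rings themselves, set against the starting molecules? The reaction energy in electronic energy between the separate, relaxed molecules of the two sides at ωB97M-V/def2-TZVP//B3LYP-D3(BJ)/def2-SVP in the gas phase on the substituted carbon at acyl oxygen path, -39.3 kcal/mol, is higher than that on the substituted carbon at ketene carbon path, -42.2 kcal/mol. One last comparison, for the reader to set beside the barriers already given: the barrier in electronic energy above the separated molecules at B3LYP-D3(BJ)/def2-SVP in the gas phase on the substituted carbon at ketene carbon path, 12.5 kcal/mol, and that on the substituted carbon at acyl oxygen path, 11.7 kcal/mol, are about the same.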